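Start with what the drawings say. Both reactions use the same partner, `C=CCN1C(=O)[CH:7]=[CH:6]C1=O`, a five-membered imide ring with an allyl group on its nitrogen. Its double bond C7-C6 stands between two carbonyl groups. The other molecule is `[CH:9]#[N+:4][O-:5]` in the hydrogen member and `C[C:9]#[N+:4][O-:5]` in the methyl member. The one change sits on C9, which is bonded to N4, and N4 in turn to O5. For the hydrogen member, the step is `[CH:9]#[N+:4][O-:5].C=CCN1C(=O)[CH:7]=[CH:6]C1=O>>C=CCN1C(=O)[C@@H:7]2[CH:9]=[N:4][O:5][C@@H:6]2C1=O`. The bonds C9-C7 and O5-C6 form, C7-C6 drops to a single bond, C9-N4 drops to a double bond, and the reacting atoms make a ring of five atoms. The changed group therefore stands directly on an atom that gains a bond.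

What has to be settled is whether a group in that position helps the approach or hinders it, and by how much. The forecaster reasoned that the alkene would be the electron-poor partner. It reasoned that a methyl group on C9 would lift the dipole's highest occupied orbital slightly, and that this alone would lower the barrier a little. The forecaster expected a penalty from the methyl group standing in the way at the very carbon that bonds to C7. It judged that the penalty would outweigh the help. It expected the hydrogen member to have the lower barrier, and it expected a real gap between the two.

What follows is electronic energy at ωB97M-V/def2-TZVP on geometries from B3LYP-D3(BJ)/def2-SVP in the gas phase wherever nothing else is named, with each barrier counted from the separated molecules. The blind forecast that the hydrogen member would have the lower barrier does not hold: the barrier in electronic energy above the separated molecules at ωB97M-V/def2-TZVP//B3LYP-D3(BJ)/def2-SVP in the gas phase for the methyl member, 7.5 kcal/mol, is lower than that for the hydrogen member, 10.8 kcal/mol. On the size of the gap, the blind forecast of 1.5 kcal/mol for the gap by which the hydrogen member would lie below the other, both barriers taken in electronic energy above the separated molecules at ωB97M-V/def2-TZVP//B3LYP-D3(BJ)/def2-SVP in the gas phase, came out 4.8 kcal/mol too large. From the hydrogen member to the methyl member, the barrier in electronic energy above the separated molecules at ωB97M-V/def2-TZVP//B3LYP-D3(BJ)/def2-SVP in the gas phase of the methyl member lies 3.3 kcal/mol below that of the hydrogen member. A sceptic asks for a second set of energies. The barrier in electronic energy above the separated molecules at B3LYP-D3(BJ)/def2-SVP in the gas phase for the methyl member, 2.6 kcal/mol, is lower than that for the hydrogen member, 6.3 kcal/mol.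

A pair of barriers leaves open what differs in the structures, and the transition states come next. Charges enter here too: charges are IAO charges and bond orders are Wiberg bond orders in the IAO basis, at B3LYP-D3(BJ)/def2-SVP. Begin at the carbon that carries the group: is the C9-C7 distance what differs? The two members are about the same in the C9-C7 distance, the charge on C7 and the charge on C6, all at the transition state. Then the other new bond, O5-C6: how long is it in each member? O5-C6 at the transition state of the hydrogen member, 2.35 Å, is longer than that bond at the transition state of the methyl member, 2.26 Å.

What charge sits on the carbon that carries the group? The charge on C9 at the transition state of the hydrogen member, -0.12 e, is more negative than that at the transition state of the methyl member, 0.07 e. The oxygen end carries -0.27 e on O5 at the transition state of the hydrogen member, beside -0.29 e on O5 at the transition state of the methyl member. How far along the path do the saddle points sit? The transition state is early in both members. And where does the step end? The reaction energy in electronic energy between the separate, relaxed molecules of the two sides at ωB97M-V/def2-TZVP//B3LYP-D3(BJ)/def2-SVP in the gas phase for the methyl member, -49.3 kcal/mol, is lower than that for the hydrogen member, -48.2 kcal/mol.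

Does the O5-C6 distance at the transition state go along with the barrier here?

In this pair the lower barrier in electronic energy above the separated molecules at ωB97M-V/def2-TZVP//B3LYP-D3(BJ)/def2-SVP in the gas phase goes with the shorter O5-C6 distance at the transition state.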